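`COC(=O)C[C:3](=[CH2:5])[CH2:8][O:4][C:2](OC)=[S:1]`

S1-C5 forms and O4-C8 breaks in `COC(=O)C[C:3](=[CH2:5])[CH2:8][O:4][C:2](OC)=[S:1]>>COC(=O)C[C:3]([CH2:5][S:1][C:2](OC)=[O:4])=[CH2:8]`. The step drawn here, read from left to right, is a concerted [3,3] rearrangement of an O-allylic thiono compound to the S-allylic thiolo compound. In the reactant, `[CH2:5]=[C:3]([CH2:8][O:4][C:2](=[S:1])OC)CC(=O)OC`, C2 carries a double bond to S1, a single bond to O4 and a methoxy group. O4 links through the methylene carbon C8 to C3, and C3 holds the terminal methylene carbon C5 by a double bond. C3 also bears a methylene group carrying a methyl ester. S1, C2, O4, C8, C3 and C5 are the reacting atoms; at the saddle point they form a ring of six atoms, a chair. In the same step, C2-O4 rises to a double bond, S1-C2 drops to a single bond, C8-C3 rises to a double bond and C3-C5 drops to a single bond. What is new in the product, `[CH2:8]=[C:3]([CH2:5][S:1][C:2](=[O:4])OC)CC(=O)OC`, is the link from sulfur to carbon: C5 is now a methylene carbon on S1, C2 a carbonyl carbon, and C8 the terminal methylene on C3. Counted from the reactant at its lowest located minimum: electronic energies, gas phase, geometries from B3LYP-D3(BJ)/def2-SVP throughout. From B3LYP-D3(BJ)/def2-SVP to B3LYP-D3(BJ)/def2-TZVP this step's barrier goes from 27.0 kcal/mol to 25.2 kcal/mol: by -1.8 kcal/mol. The class's own record, 201 steps computed alike: a median move of -1.4 kcal/mol, eight of ten from -2.1 kcal/mol to -0.8 kcal/mol: this step lies inside that span. An estimate for a next step of the class computed alike: its barrier at B3LYP-D3(BJ)/def2-SVP and the class's median on top, 0.7 kcal/mol either way, for the barrier at B3LYP-D3(BJ)/def2-TZVP; eight of ten or more of the counted steps bear that out. If nothing is added, this step's barrier at B3LYP-D3(BJ)/def2-SVP is 1.8 kcal/mol off the one at B3LYP-D3(BJ)/def2-TZVP; the class's median added gives a sum of 25.6 kcal/mol, 0.4 kcal/mol away: within the allowance. This step is not among the 201 steps counted.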